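`COC(=O)[C@@]1(SC)C[C@H:4]2[N:7]=[N:9][C@:3]1(C)[N:1]=[N:2]2`

C3-N1 and N2-C4, in `COC(=O)[C@@]1(SC)C[C@H:4]2[N:7]=[N:9][C@:3]1(C)[N:1]=[N:2]2>>COC(=O)[C@@]1(SC)C[CH:4]=[N:7][N:9]=[C:3]1C.[N:2]#[N:1]`, are the two bonds that have to break, and no bond between unjoined atoms has to be made. The starting material is one neutral molecule in which two carbons, C3 and C4, are tied to each other by three separate links. Two of these links are nitrogen pairs: N1 on C3 is doubly bonded to N2 on C4, and N9 on C3 is doubly bonded to N7 on C4. The third link is a stretch of two carbons. C3 carries a methyl group and C4 carries one hydrogen. In the two-carbon link, the atom next to C3 is a carbon with no hydrogen, carrying a methyl ester and a methylthio group, and the atom next to C4 is a methylene. N1 and N2 leave the molecule as dinitrogen, and N1-N2 rises to a triple bond. On the part that stays, C3-N9 and C4-N7 each rise to a double bond, and N7-N9 drops to a single bond. C3 now bears its methyl group and C4 its hydrogen, each on a new carbon-nitrogen double bond. The organic product is a single ring of six atoms, four of them carbon and two of them nitrogen, with the nitrogens side by side.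

Of this reaction's class 49 reactions are computed by us and summarised on a card (the numbers of one class's reactions, counted together); each is, as drawn, a retro-Diels-Alder loss of dinitrogen from the bridged adduct of an azine and an alkene or allene; these reactions all start from the adduct of 3-methyl-1,2,4,5-tetrazine, pyridazine or a 1,2,4-triazine, and a monosubstituted alkene, an (E)-1,2-disubstituted alkene, a 1,1-disubstituted or trisubstituted alkene, or a cyclopropene; their size: 14 to 17 non-hydrogen atoms in all. Energies are electronic energies at ωB97M-V/def2-TZVP//B3LYP-D3(BJ)/def2-SVP in the gas phase; a barrier counts from the minimum at the reactant end of the path. The barriers on the card centre on a median of 11.2 kcal/mol and, for eight of ten, stay between 9.3 kcal/mol and 12.3 kcal/mol. Tried on its own members, each left out in turn, the median of the others misses the calculated barrier by 1.3 kcal/mol on the mean; 88% of these estimates lie within two kcal/mol. For this reaction the estimate, the median of the other members, is 10.9 kcal/mol. The barrier that the calculation finds for this reaction is 11.4 kcal/mol. This reaction's barrier falls inside the span of eight of ten of the card's barriers. At 0.5 kcal/mol too low, the estimate's miss is smaller than the card's mean error of 1.3 kcal/mol. The card tells the two breaking bonds by their length: in each of its reactions the shorter one and the longer one; at the saddle point, eight of ten of the card's reactions show the shorter breaking bond (N2-C4 here) at 1.77 Å to 1.82 Å; estimate 1.80 Å, calculation 1.79 Å; eight of ten of the card's reactions show the longer breaking bond (C3-N1 here) at 1.81 Å to 1.86 Å; estimate 1.83 Å, calculation 1.83 Å.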